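`COC(=O)C[C:9]1=[CH:3][CH:7]=[CH:6][C:1](C)(C)[S:2]1`

Groups first. C1 carries two methyl groups and no hydrogen, and it is bonded to S2. C9, the other ring neighbour of S2, carries a methylene group that leads to a methyl ester. C3, C6 and C7 carry one hydrogen each.

The step as drawn: `COC(=O)C[C:9]1=[CH:3][CH:7]=[CH:6][C:1](C)(C)[S:2]1>>COC(=O)C[C:9](/[CH:3]=[CH:7]\[CH:6]=[C:1](C)C)=[S:2]`.

As drawn, from left to right, this step is a six-electron ring opening of a 2H-thiopyran, in which the bond from sulfur to the saturated ring carbon breaks, to an open-chain thiocarbonyl compound with a cis middle double bond.

The left side is a six-membered ring with one sulfur atom and two carbon-carbon double bonds. In it, the double bonds lie between C9 and C3 and between C7 and C6, and C1 is the one ring carbon with four single bonds. The right side has no ring: it is a chain in which C1 is bonded to C6, C6 to C7, C7 to C3 and C3 to C9, and sulfur is a terminal atom on C9. S2-C1 breaks, and S2 then holds on to C9 alone. No pair of atoms gains a link it lacked in the ring. S2-C9 rises to a double bond, C1-C6 rises to a double bond and C7-C3 rises to a double bond. C6-C7 drops to a single bond and C3-C9 drops to a single bond.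

The comparison is of electronic energies in the gas phase; the geometries come from B3LYP-D3(BJ)/def2-SVP and stay the same at both levels; each reaction energy is taken between the reactant and the product, each at its lowest located minimum.

This step's reaction energy reads 18.5 kcal/mol at M06-2X/def2-TZVP and 20.2 kcal/mol at ωB97M-V/def2-TZVP; the shift is +1.7 kcal/mol.

For this class (290 counted steps), the shift has its median at +1.4 kcal/mol; +0.8 kcal/mol to +1.7 kcal/mol holds eight of ten; among those counted, this step lies at the upper end of that span.

On a further step of the class, add 1.4 kcal/mol to the value at M06-2X/def2-TZVP, and the result estimates that step's reaction energy at ωB97M-V/def2-TZVP, allowing 0.6 kcal/mol, that span's farthest reach from its median; it is the shift's spread that the margin measures: how near either level comes to the true value is another matter.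

This step by the rule: 18.5 kcal/mol plus 1.4 kcal/mol comes to 19.9 kcal/mol, against 20.2 kcal/mol at ωB97M-V/def2-TZVP, a gap of 0.3 kcal/mol, inside the margin.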